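Note to self, groups around the reacting atoms first, straight from the drawing: `C[C:8]1=[CH:12][CH2:5][CH2:9][CH:4]=[C:7]1C=O.C[C:13]#[C:1]C>>C[c:8]1[cH:12][cH:5][cH:9][cH:4][c:7]1C=O.C/[CH:13]=[CH:1]\C`. `C[C:8]1=[CH:12][CH2:5][CH2:9][CH:4]=[C:7]1C=O` is a six-membered ring. C5 and C9 are its two neighbouring methylene carbons: H5 sits on C5, H9 on C9, and each of these carbons has a second hydrogen. C12, a ring carbon with one hydrogen, is bonded to C5 and double-bonded to C8, which bears a methyl group. C4, also with one hydrogen, is bonded to C9 and double-bonded to C7, which bears a formyl group. `C[C:13]#[C:1]C` has a triple bond between C13 and C1, and each of these two carbons bears one methyl group.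

As drawn, from left to right, this step is a transfer of two hydrogens from a cyclohexadiene to an alkyne, drawn as one step.

Track H5 and H9. The H5-C5 and C9-H9 bonds break, and in the same step H5-C13 and H9-C1 form. The C13-C1 triple bond becomes a double bond. New in `C[c:8]1[cH:12][cH:5][cH:9][cH:4][c:7]1C=O` is the benzene ring, where C5 and C9 now bear one hydrogen each. In `C/[CH:13]=[CH:1]\C`, C13 bears the former H5 and C1 bears the former H9, and the two methyl groups stand cis across the new double bond as drawn.

The two barriers are taken from the separated molecules; one level serves throughout, B3LYP-D3(BJ)/def2-SVP, for geometries and harmonic frequencies too; free energies are for ideal gases at 1 atm each, 298.15 K; in this class two molecules meet at the saddle point. Three terms lead from the electronic barrier to the free energy of activation: zero-point energy, thermal enthalpy, and minus the temperature times the entropy, each as a change. The electronic barrier of this step, 27.0 kcal/mol, becomes 36.2 kcal/mol in free energy: the correction amounts to +9.2 kcal/mol. By itself the entropy term is +12.6 kcal/mol: two molecules that moved freely are one unit at the saddle point, and that motion is now vibration. Over 46 counted steps of the class: a median correction of +7.6 kcal/mol, +7.1 kcal/mol to +9.1 kcal/mol for four in five; this step's correction lies over that range. To estimate a further step of this class, add 7.6 kcal/mol to its electronic barrier and expect to be within 1.5 kcal/mol, as for at least four in five counted steps. 27.0 kcal/mol plus 7.6 kcal/mol makes 34.6 kcal/mol; computed: 36.2 kcal/mol; the gap, 1.6 kcal/mol, lies outside the margin. On the same geometries the more reliable ωB97M-V/def2-TZVP gives this step an electronic barrier of 37.9 kcal/mol.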